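On the whiteboard we have an acetimidic formic anhydride as drawn: a formyl group hangs on an oxygen, and that oxygen is tied to an imine carbon carrying a methyl group. The whole step is `[H]/N=C(/C)O[CH:4]=[O:9]>>[H]/N=C(/C)[O+]=[C-:4][OH:9]`. In the product the formyl hydrogen sits on what was the carbonyl oxygen, and a hydroxy carbene carbon is left beside the bridging oxygen. O9-H4 forms and C4-H4 breaks, and the reacting atoms close a ring of three atoms at the transition state.

Bond by bond, the Wiberg order (IAO basis, at B3LYP-D3(BJ)/def2-SVP) at the reactant end of the path, then at the transition state, then at the product end: O9-H4 0.06, 0.32, 0.82; C4-H4 0.89, 0.53, 0.01; C4-O9 1.86, 1.63, 1.29.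

The transition state has a single imaginary frequency of 1937i cm-1; of the stretching of the two forming and breaking bonds in that mode O9-H4 makes up the largest share, 76%.

In e, and once more in the order reactant end of the path, transition state, product end, the named atoms bear these IAO charges, at B3LYP-D3(BJ)/def2-SVP: C4 0.40, 0.17, 0.09; H4 0.12, 0.35, 0.38; O9 -0.41, -0.48, -0.42.

C4 is the formyl carbon, bonded in the drawing to the bridging oxygen, to the carbonyl oxygen and to the migrating hydrogen, and in the calculation among the named atoms C4 has become more negative by 0.23 e on the way to the transition state, more than any other. H4 is that migrating hydrogen, the only hydrogen of the formyl group, and we read that among the named atoms H4 has become more positive by 0.23 e on the way to the transition state, more than any other.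

Most of the shift in charge on the named atoms is done by the transition state.

Added up over the changing bonds that end at one atom, the Wiberg orders at the reactant end of the path, at the transition state and at the product end come to: C4 (C4-H4 and C4-O9): 2.75, 2.16, 1.30, at the transition state neither lowest nor highest by as much as 0.10; H4 (O9-H4 and C4-H4): 0.95, 0.85, 0.83, at the transition state neither lowest nor highest by as much as 0.10.

For the hydrogen H4 to pass from the formyl carbon to the neighbouring oxygen, the computed path asks for a barrier of 78.6 kcal/mol in electronic energy above the minimum at the reactant end of the path at ωB97M-V/def2-TZVP//B3LYP-D3(BJ)/def2-SVP in the gas phase.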